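A: The groups on the reacting atoms come first, in `CC(=CC(C/C(C)=C/C[C@@H]1COC(=O)[C:6]1=[CH2:3])=O)C.C1C[CH:2]CCC1>>C1[CH:2](CCCC1)[CH2:3][C:6]1C(OC[C@H]1C/C=C(\C)CC(C=C(C)C)=O)=O`. C3 is a methylene end, joined to C6 by a double bond. C6 sits in the ring, between the carbonyl carbon of the ester group and the ring carbon that bears the side chain. The ring holds five atoms, one of them oxygen. C2 is the radical carbon of the cyclohexyl radical.

B: Is the carbonyl group on the atom that receives the radical?

A: The carbonyl carbon is bonded to C6, and C3 itself bears two hydrogens.

B: What has to change?

A: C3-C2 forms, and C3-C6 becomes single. In the product the unpaired electron stands on C6, beside the carbonyl carbon.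

A: As drawn, the step is an attack of a carbon radical on the unsubstituted end of an alkene that bears a carbonyl group.

B: Then the open questions. How close are C3 and C2 in the transition state, and what happens to the length of the double bond?

A: The computed saddle point has C3-C2 of length 2.33 Å at the transition state, and beside it stands a C3-C2 distance of 1.55 Å in the path's last minimum.

B: And the bond between C3 and C6?

A: For C3-C6 the computation shows C3-C6 measuring 1.33 Å at the path's start, a C3-C6 distance of 1.35 Å at the saddle point and a C3-C6 distance of 1.48 Å at the path's product end.

B: How large is the barrier, and what is the energy of reaction?

A: For the energies, gas-phase free energy (low modes treated after Grimme, 298 K, 1 atm) is meant, counted from the complex of the two partners. The origin of the coordinates and energies is a neural network potential named OrbMol v2. The addition of the cyclohexyl radical has a 4.0 kcal/mol barrier. For the whole step the calculation reports a -23.1 kcal/mol reaction energy from start to end of the path. The barrier counts from one arrangement and conformer of the partners, and a lower one may exist. The potential was built to copy ωB97M-V in def2-TZVPD.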